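Let us start with what the forecaster could see, and what it could not. It had the structures, the bonds that change, the level, the medium and the question in front of it, and it had no number from the calculation. We put the step on the board as drawn: `Brc1ccc([NH2+:4][BH3-:7])cc1.FC[CH:6]=[O:3]>>Brc1ccc([NH:4][BH2:7])cc1.FC[CH2:6][OH:3]`.

As drawn, from left to right, this step is a transfer of two hydrogens from an amine borane to a carbonyl group.

Partner A is `[BH3-:7][NH2+:4]c1ccc(Br)cc1`, which bears H7, N4, H4 and B7, and partner B is `[O:3]=[CH:6]CF`, which bears O3 and C6.

In partner A, N4 carries H4, a second hydrogen and the aryl ring, and bromine stands para to N4 on that ring. B7 is bonded to N4 and carries H7 and two other hydrogens. N4 bears a formal positive charge and B7 a formal negative one. In partner B, C6 is doubly bonded to O3 and carries a hydrogen and the fluoromethyl group. Reading from left to right, H4 moves from N4 to O3 and H7 moves from B7 to C6. H4-O3 and H7-C6 form, H4-N4 and B7-H7 break, and C6-O3 drops to a single bond. The formal charges on N4 and B7 are gone on the product side.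

From these structures the forecaster reasoned toward a barrier, two lengths and a look for the saddle point. The forecaster thought that H7 would travel as a hydride to C6 and that H4 would travel as a proton to O3. The forecaster reasoned that the aryl group on N4 would make that proton more acidic, and it reasoned that the same group would make the hydride a little less nucleophilic. The bromine should add a small further pull in the same sense. The forecaster argued that the fluoromethyl group would make C6 more electrophilic, so the barrier should come down relative to an unactivated aldehyde. The forecaster inferred its figure for the barrier from what related transfers should cost. The forecaster reasoned that two strong bonds would be traded for two others of similar strength, and it concluded that the saddle point should sit near the middle of the path. It expected the proton transfer to be less advanced than the hydride transfer. It also expected H4-O3 to be the shorter of the two forming contacts, since that bond should be the shorter one at the end.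

Now we turn to the optimised structure. Take the new carbon-hydrogen contact: the path ends with H7-C6 measuring 1.11 Å at the product end of the path, and the saddle point has H7-C6 measuring 1.41 Å at the transition state. The forecast of 1.45 Å for H7-C6 turned out 0.04 Å too long, which counts as a hit. On the oxygen side, the path ends with H4-O3 measuring 0.97 Å at the product end of the path, and the saddle point has H4-O3 measuring 1.42 Å at the transition state. The forecast of 1.40 Å for H4-O3 turned out 0.02 Å too short, which counts as a hit. At nitrogen the path sets out from H4-N4 measuring 1.03 Å at the reactant end of the path and the saddle point has H4-N4 measuring 1.12 Å at the transition state. At boron we read B7-H7 measuring 1.23 Å at the reactant end of the path and B7-H7 measuring 1.35 Å at the transition state.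

Lengths are one scale and bond orders another, and the charges are IAO charges and the bond orders are of Wiberg's kind, in the IAO basis, at B3LYP-D3(BJ)/def2-SVP. The bond order of H4-O3 at the transition state, 0.25, is smaller than that of H7-C6, 0.40. The bond order of B7-H7 at the transition state, 0.54, is smaller than that of H4-N4, 0.63. Beside these, the saddle point has a C6-O3 bond order of 1.40 at the transition state and a B7-N4 bond order of 0.86. Let us put the changing bonds on a common scale. H7-C6 has covered 42% of the way to its product bond order, and H4-O3 has covered 25% of the way to its product bond order. On the partner A side, B7-H7 has covered 45% of the way to its product bond order, and H4-N4 has covered 24% of the way to its product bond order. Averaged over the board, the four forming and breaking bonds have made 34% of their change in bond order on average. The blind forecast that the transition state would be central does not hold: the saddle point is early.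

Which way does charge travel on the approach to the saddle point? Partner A has given up 0.27 e of charge at the transition state, and partner B has taken up 0.27 e of charge at the transition state. At the carbonyl oxygen we read -0.40 e on O3 at the reactant end of the path and -0.55 e on O3 at the transition state. At boron we read -0.34 e on B7 at the reactant end of the path and -0.17 e on B7 at the transition state. The frontier orbitals come next on the board: the gap from the HOMO of partner B to the LUMO of partner A at B3LYP-D3(BJ)/def2-SVP, 6.3 eV, is larger than the gap from the HOMO of partner A to the LUMO of partner B at B3LYP-D3(BJ)/def2-SVP, 5.6 eV.

Energies enter now, and unless the sentence names something else, read every energy as electronic energy at ωB97M-V/def2-TZVP on geometries from B3LYP-D3(BJ)/def2-SVP in the gas phase and every barrier as measured from the complex of the two partners. Bending the partners into their saddle-point shapes has a price: the electronic distortion energy of partner B at B3LYP-D3(BJ)/def2-SVP in the gas phase, 12.5 kcal/mol, is smaller than that of partner A, 16.4 kcal/mol. The bent partners then meet with an electronic interaction energy of -34.6 kcal/mol between the two distorted partners at the transition state at B3LYP-D3(BJ)/def2-SVP in the gas phase. The path has a single stage. Across it the calculation has a -22.5 kcal/mol reaction energy at ωB97M-V/def2-TZVP//B3LYP-D3(BJ)/def2-SVP in the gas phase, in electronic energy, between the minima at the two ends of the path.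

That leaves the height of the climb. Keeping the structures of the saddle point and of the minima on both sides as B3LYP-D3(BJ)/def2-SVP gave them, the barrier in electronic energy above the complex of the two partners in the gas phase is 7.3 kcal/mol at B3LYP-D3(BJ)/def2-SVP, 9.2 kcal/mol at B3LYP-D3(BJ)/6-31G(d), 10.6 kcal/mol at M06-2X/6-31G(d), 9.0 kcal/mol at ωB97X-D/def2-SVP and 12.0 kcal/mol at ωB97M-V/def2-TZVP. The blind forecast of 20.0 kcal/mol for the barrier in electronic energy above the complex of the two partners at ωB97M-V/def2-TZVP//B3LYP-D3(BJ)/def2-SVP in the gas phase turned out 8.0 kcal/mol too high.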